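We write the step as drawn on the board: `COc1cc(/C=C2\C(=O)c3c[c:5]([O-:2])ccc3O[C@@H]2c2ccc(O)c(OC)c2)ccc1O.[CH3:3][Br:6]>>COc1cc(/C=C2\C(=O)c3c[c:5]([O:2][CH3:3])ccc3O[C@@H]2c2ccc(O)c(OC)c2)ccc1O.[Br-:6]`. On the left, O2 carries the negative charge and sits on the ring carbon C5, and both ring neighbours of C5 are carbons bearing hydrogen. The carbon C3 bears three hydrogens and Br6. On the right, O2 is bonded to C3, and Br6 stands alone as bromide. So the bond O2-C3 forms and the bond C3-Br6 breaks.

The step drawn here, read from left to right, is a displacement of halide from an alkyl halide by an aryloxide.

How high is the barrier of this step? In which kind of energy do we quote it, and from which zero do we count it? Let us leave these open on the board and take them one at a time.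

Before the first number: what follows is electronic energy from OrbMol v2 in the gas phase, with each barrier counted from the separated molecules, wherever nothing else is named. The neural network potential OrbMol v2 was trained to reproduce ωB97M-V/def2-TZVPD; only one starting conformer was followed.

We begin with the bare electronic energy, where the saddle point stands at a barrier of 0.9 kcal/mol in electronic energy above the separated molecules.

Now we go on to free energy. The treatment of low modes after Grimme gives each vibration an entropy between that of a harmonic oscillator and that of a free rotor, closer to the rotor the softer the vibration, and it leaves zero-point energy and enthalpy harmonic. With that treatment the saddle point stands at a barrier of 13.0 kcal/mol in free energy (low modes after Grimme, 1 atm) above the separated molecules. Free energy (low modes after Grimme, 1 atm) in place of electronic energy raises the barrier, counted from the separated molecules, by 12.1 kcal/mol.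

What does the standard state do? With the standard state changed, the same saddle point stands at a barrier of 11.2 kcal/mol in free energy (low modes after Grimme, 1 M) above the separated molecules. Free energy (low modes after Grimme, 1 M) in place of electronic energy raises the barrier, counted from the separated molecules, by 10.3 kcal/mol.

Now the other question: from where do we count? The separated molecules are one zero, and the two partners lying together are another. Counted from the complex of the two partners the barrier in electronic energy is 9.3 kcal/mol higher than counted from the separated molecules. The saddle point then stands at a barrier of 10.2 kcal/mol in electronic energy above the complex of the two partners. In free energy the same saddle point stands at a barrier of 11.9 kcal/mol in free energy (low modes after Grimme, 1 atm) above the complex of the two partners.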